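`c1coc([C@@:6]23[CH:1]=[CH:11][C@@H:3]([CH:5]=[CH:2]2)[CH2:9][CH2:10]3)c1>>c1coc(-[c:6]2[cH:1][cH:11][cH:3][cH:5][cH:2]2)c1.[CH2:9]=[CH2:10]`

`N#Cc1cccc([C@@:6]23[CH:1]=[CH:11][C@@H:3]([CH:5]=[CH:2]2)[CH2:9][CH2:10]3)c1>>N#Cc1cccc(-[c:6]2[cH:1][cH:11][cH:3][cH:5][cH:2]2)c1.[CH2:9]=[CH2:10]`

Each of the two reactions drawn here, read from left to right, is a retro-Diels-Alder loss of an alkene from a bicyclooctadiene to an arene.

The core and its labels are the same in the 2-furyl member and the 3-cyanophenyl member. Each reactant is a bicyclooctadiene with two bridgehead carbons, C6 and C3, joined by three bridges of two carbons each. One bridge runs through C1 and C11, which share a double bond, and a second runs through C2 and C5, which also share a double bond. The third bridge consists of the two methylene carbons C10 and C9. C6 is bonded to C1, C2 and C10 and carries the aryl group, while C3 is bonded to C11, C5 and C9 and carries a hydrogen atom.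

In both reactions, two bonds break: C6-C10 and C3-C9. As drawn, no bond forms between atoms that start apart. C9-C10 rises to a double bond, and this bridge departs as ethene. The atoms C6, C1, C11, C3, C5 and C2 stay linked in one ring, which becomes the arene.

The one change between the members is the group on C6. In the 2-furyl member, this is a furan ring bonded through the carbon next to its oxygen. In the 3-cyanophenyl member, it is a phenyl ring with a cyano group meta to the attachment. Either ring sits directly on C6, an atom whose bond to C10 breaks, and the cyano group lies further off. The products are ethene and, in each member, a new phenyl ring joined through C6 to the unchanged aryl group.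

No structure is optimised anew for either level: the geometries are those of B3LYP-D3(BJ)/def2-SVP; two barriers that lie 1.0 kcal/mol or less apart count as too close to call; the two barriers have the same kind of zero: the reactant at its lowest located minimum; electronic energy and the gas phase apply to every barrier here.

At M06-2X/def2-TZVP one finds a barrier of 29.1 kcal/mol for the 2-furyl member and of 30.9 kcal/mol for the 3-cyanophenyl member; the 2-furyl member's is the lower by 1.8 kcal/mol.

The 2-furyl member comes to a barrier of 32.6 kcal/mol at ωB97M-V/def2-TZVP, the 3-cyanophenyl member to one of 34.1 kcal/mol: the 2-furyl member has the lower barrier, by 1.5 kcal/mol.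

The 2-furyl member's barrier moves by +3.5 kcal/mol from M06-2X/def2-TZVP to ωB97M-V/def2-TZVP, the 3-cyanophenyl member's by +3.2 kcal/mol: the gap (the 3-cyanophenyl member's barrier less the 2-furyl member's) goes from +1.8 kcal/mol to +1.5 kcal/mol and so moves by 0.3 kcal/mol.

With 86 pairs of 83 reactions of this class counted, a barrier's move has a median size of 3.2 kcal/mol, a gap's move one of 0.1 kcal/mol, and eight of ten gaps move by no more than 0.3 kcal/mol; the order that is called at M06-2X/def2-TZVP, in 38 pairs, stands at ωB97M-V/def2-TZVP in 35, is turned round in none and is too close to call in 3; this pair is one of those counted.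

When a further pair of the class is taken up, the estimate of the gap at ωB97M-V/def2-TZVP is the gap at M06-2X/def2-TZVP, to within 0.3 kcal/mol in eight cases of ten; against a gap's 0.1 kcal/mol, a barrier's own median move is 3.2 kcal/mol: twice as much or more; none of these numbers says how accurate either level is.

The gap of this pair moves by 0.3 kcal/mol, which lies within the 0.3 kcal/mol that covers eight cases of ten; the 2-furyl member has the lower barrier at M06-2X/def2-TZVP and at ωB97M-V/def2-TZVP alike: the order holds.

How often such an estimate holds was counted on some computed cases of the class; for further cases it may hold less often.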